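`Cc1ccc([N:1]=[N+:7]=[N-:9])cc1.C/[CH:2]=[CH:4]/C=O>>Cc1ccc([N:1]2[N:7]=[N:9][C@@H:4](C=O)[C@@H:2]2C)cc1`

`C[Si](C)(C)[N:1]=[N+:7]=[N-:9].C/[CH:2]=[CH:4]/C=O>>C[Si](C)(C)[N:1]1[N:7]=[N:9][C@H:4](C=O)[C@H:2]1C`

As drawn, from left to right, either reaction is a 1,3-dipolar cycloaddition of an azide to an alkene.

One thing differs between the two drawings: the group on N1. In the 4-methylphenyl member, N1 is bound to a carbon of a benzene ring, and a methyl group sits on the ring carbon opposite. In the trimethylsilyl member, N1 is bound to a silicon atom that carries three methyl groups. The rest of each azide is the same chain of three nitrogens, N1, N7 and N9, with a formal plus charge on N7 and a formal minus charge on N9. The alkene in both members is crotonaldehyde, with a methyl group on C2, an aldehyde group on C4, and these two groups trans across the C2-C4 double bond.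

Two bonds form in both members: N1-C2 and N9-C4. No bond breaks outright. N1-N7 drops to a single bond, and so does C2-C4. N7-N9 is drawn double in the azide and in the product, and the formal charges on N7 and N9 are gone from the product. The changed group sits directly on N1, a reacting atom that gains a bond, and it stays on N1 in the product. Each product is a neutral triazoline, a ring of five atoms running N1, N7, N9, C4, C2. N1 carries the 4-methylphenyl or trimethylsilyl group, C2 the methyl group and C4 the aldehyde group.

The zero of both barriers is the separated molecules; a gap is called only where it is larger than 1.0 kcal/mol; the barriers are told at B3LYP-D3(BJ)/def2-SVP, in the gas phase, all of them; one set of geometries, from B3LYP-D3(BJ)/def2-SVP, serves both kinds of energy, and the harmonic frequencies come from there too; for the free energies every molecule counts as an ideal gas at 1 atm and 298.15 K; at the saddle point the two molecules move as one: of two molecules' translation and rotation only one molecule's is left, and the free energy counts that loss where the electronic energy does not.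

In electronic energy the barrier is 11.8 kcal/mol for the 4-methylphenyl member and 12.7 kcal/mol for the trimethylsilyl member; the gap, 0.9 kcal/mol, is too close to call.

The 4-methylphenyl member's barrier stands at 26.4 kcal/mol and the trimethylsilyl member's at 28.0 kcal/mol in free energy; the 4-methylphenyl member's is the lower by 1.6 kcal/mol.

Going from electronic energy to free energy, the barrier of the 4-methylphenyl member moves by +14.6 kcal/mol, that of the trimethylsilyl member by +15.3 kcal/mol; the trimethylsilyl member's barrier less the 4-methylphenyl member's makes a gap of +0.9 kcal/mol before the change and of +1.6 kcal/mol after, a move of 0.7 kcal/mol.

Among 490 counted pairs that 505 reactions of the class form, a gap moves by 0.5 kcal/mol in the median where a barrier moves by 13.8 kcal/mol (sizes alone), and by 1.0 kcal/mol or less in eight pairs of ten; where the gap is called in electronic energy, in 278 pairs, the order holds in free energy in 222, turns in none and is too close to call in 56; the count holds this pair too.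

For a further pair of this class, carry the gap over from electronic energy to free energy unchanged and allow 1.0 kcal/mol, which covers eight cases of ten; the barriers themselves move at least twice as far: 13.8 kcal/mol in the median against 0.5 kcal/mol; these numbers are on the change of the kind of energy alone, not on how true the harmonic treatment is.

The gap of this pair moves by 0.7 kcal/mol, which lies within the 1.0 kcal/mol of eight in ten; and an order that cannot be called in electronic energy is called in free energy: the lower barrier is the 4-methylphenyl member's.

How often such an estimate holds was counted on some computed cases of the class; for further cases it may hold less often.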